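The forecaster could see the structures and the bonds that change, and it knew the level and the medium. It could see no number of the calculation. The reaction as drawn is `C[CH:6](C)[NH:1][C:3](C)(C)[NH:8]O>>C[C:3](C)=[NH:1].C[CH:6](C)[NH:8]O`.

What happens to the atoms? C3 carries two methyl groups and two nitrogens, N1 and N8. N1 bears the isopropyl carbon C6, and N8 bears a hydroxyl oxygen. C6-N8 forms while C6-N1 and C3-N8 break, and C3-N1 rises to a double bond. The reacting atoms C6, N1, C3 and N8 form a ring of four atoms at the transition state. One product is the imine built on C3 and N1; the other is the hydroxylamine with the isopropyl group on N8.

How costly should this step be? The forecaster reasoned that shifting a saturated alkyl group within a ring of four atoms would be expensive. It thought that C6 would have to be partly bonded to both nitrogens at once, and that overlap in the ring would be poor. It expected some help from the lone pair on N1, which would build the new pi bond as N8 leaves. The forecaster concluded that this help would leave the step costly.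

What should the saddle point look like? The forecaster reasoned that bond making and bond breaking would be strongly coupled. It expected a transition state roughly midway along the path, with a central geometry. It expected C3-N8 and C6-N1 each to be clearly stretched, with the two lengths close together.

Now the calculation, which locates a saddle point with a single imaginary frequency of 401i cm-1. How high does it stand? The level is ωB97M-V/def2-TZVP//B3LYP-D3(BJ)/def2-SVP in the gas phase and the energies are given in electronic energy, unless something else is named; a barrier is counted from the minimum at the reactant end of the path. Keeping the structures of the saddle point and of the minima on both sides as B3LYP-D3(BJ)/def2-SVP gave them, the barrier in electronic energy above the minimum at the reactant end of the path in the gas phase is 80.2 kcal/mol at B3LYP-D3(BJ)/def2-SVP, 87.9 kcal/mol at M06-2X/def2-TZVP and 85.6 kcal/mol at ωB97M-V/def2-TZVP. The blind forecast of 52.0 kcal/mol for the barrier in electronic energy above the minimum at the reactant end of the path at ωB97M-V/def2-TZVP//B3LYP-D3(BJ)/def2-SVP in the gas phase came out 33.6 kcal/mol too low. The step as a whole carries a 5.1 kcal/mol reaction energy in electronic energy between the minima at the two ends of the path at ωB97M-V/def2-TZVP//B3LYP-D3(BJ)/def2-SVP in the gas phase.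

How long are the bonds of the ring at this point? For the bond leaving C6, the calculation starts from C6-N1 at 1.47 Å at the reactant end of the path and arrives at C6-N1 at 2.48 Å at the transition state. The forecast of 2.05 Å for C6-N1 came out 0.43 Å too short.

On the other side of the ring, the optimised structures have C3-N8 at 1.48 Å at the reactant end of the path and C3-N8 at 1.55 Å at the transition state. The forecast of 1.95 Å for C3-N8 came out 0.40 Å too long.

For the forming bond, the path passes through C6-N8 at 2.12 Å and ends with C6-N8 at 1.47 Å at the product end of the path.

Where does the charge sit? Bond orders are Wiberg bond orders in the IAO basis and charges are IAO charges, at B3LYP-D3(BJ)/def2-SVP. The calculation places a charge of -0.41 e on N1 at the reactant end of the path and a charge of -0.64 e on N1 at the transition state. For the other nitrogen, the same two points show a charge of -0.26 e on N8 at the reactant end of the path and a charge of -0.13 e on N8 at the transition state. The migrating carbon has a charge of 0.02 e on C6 at the reactant end of the path and a charge of 0.00 e on C6 at the transition state. The central carbon has a charge of 0.24 e on C3 at the reactant end of the path and a charge of 0.24 e on C3 at the transition state.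

How far has each bond come? The saddle point shows a C6-N8 bond order of 0.39, a C6-N1 bond order of 0.39 and a C3-N8 bond order of 0.83. Between C3 and N1 stands a C3-N1 bond order of 1.15. C6-N8 has made 40% of its change in bond order; C6-N1 has made 62% of its change in bond order. In the same structure, C3-N8 has made 13% of its change in bond order. On average the three forming and breaking bonds stand at 38% of their change in bond order. The calculation assigns a synchronicity of 0.67 at the transition state. The blind forecast that the transition state would be central does not hold: the saddle point is early.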